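What has to happen in `C[C@H:2](c1cccnc1)/[CH:3]=[CH:7]\[CH:6]=[CH2:9]>>C/[C:2](c1cccnc1)=[CH:3]/[CH:7]=[CH:6]\[CH3:9]`, and how high is the barrier?

Begin with the two bonds at stake: H2-C9 forms and H2-C2 breaks. One hydrogen leaves C2 and ends up on C9. Let us see what those two carbons are as drawn. C2 is a saturated stereocentre with four neighbours: H2, a methyl group, a six-membered ring that holds a nitrogen atom, and C3. C9 is the methylene end of a four-carbon chain that runs C3, C7, C6, C9 from that centre. In the reactant the chain carries two double bonds, at C3-C7 and at C6-C9, joined through the single bond C7-C6. The double bond at C3-C7 is drawn cis, with C2 and C6 on the same side of it.

Now count what the departure of the hydrogen leaves behind. C2 has lost a neighbour and C9 has gained one. The double bonds rearrange along the chain. C2-C3 rises to a double bond. C3-C7 drops to a single bond. C7-C6 rises to a double bond. C6-C9 drops to a single bond. All six changes belong to the same step, which joins two minima through one saddle point. In the product C9 is a methyl group, and C2 is a doubly bonded carbon with three neighbours. The new double bond at C7-C6 is cis, with C3 and C9 on the same side, and across C2-C3 the original methyl group and C7 stand on opposite sides.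

Each number in a solvent rests on single points at the gas-phase geometries, in electronic energy at B3LYP-D3(BJ)/def2-SVP, and is set against the gas phase; the barrier is counted from the minimum at the reactant end of the path; up to 0.5 kcal/mol counts as about the same.

For this shift of H2 from C2 to C9, the calculation gives a barrier of 30.9 kcal/mol in the gas phase.

The six-membered ring with its nitrogen atom keeps its drawn bonds on both sides of the arrow.

With the conductor-like model, acetonitrile raises the barrier by 0.6 kcal/mol; toluene raises it by 0.3 kcal/mol: the second counts as about the same as in the gas phase.

With SMD, acetonitrile raises the barrier by 0.5 kcal/mol; toluene raises it by 0.1 kcal/mol: both count as about the same as in the gas phase.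

Which of the two continuum models is used, the conductor-like one or SMD, moves the barrier by no more than 0.5 kcal/mol for either solvent.

Charges are IAO charges.

The named atoms are H2, the migrating hydrogen; C2, the carbon bearing the methyl group and the six-membered ring; and C3, C7, C6 and C9, the four carbons of the chain; at them H2-C2 breaks, H2-C9 forms, C2-C3 rises to a double bond, C3-C7 drops to a single bond, C7-C6 rises to a double bond and C6-C9 drops to a single bond.

At the transition state the named atoms bear about as much charge, signs aside, as at the reactant end of the path.

In every 100 steps computed alike whose named atoms bear about as much charge, signs aside, at the transition state, acetonitrile in the conductor-like model lowers the barrier in 51, raises it in 16 and leaves it about the same in 33: this step belongs to the 16 with the higher barrier; in SMD acetonitrile leaves this step's barrier about the same.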